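On the board we have `c1cc2c(n[c:6](c([C@@H]3SC(N(C(C)=O)C4CCCCCCC4)=NN3C(=O)C)c2)[Cl:4])c(c1)C.c1c[n-:9]cc1>>c12c(c(ccc1)C)n[c:6](-[n:9]1cccc1)c([C@H]1N(C(=O)C)N=C(N(C3CCCCCCC3)C(=O)C)S1)c2.[Cl-:4]`. The forecaster reasoned that the ring nitrogen beside C6 should be the main activator, since it could take up the negative charge as N9 adds to C6. The step is an attack by an anionic nucleophile at an aromatic carbon that carries a halogen. Reading the drawing, we see that C6-N9 forms and C6-Cl4 breaks in the same step, and chlorine departs as the chloride anion.

The forecaster expected the five-membered ring on the neighbouring carbon to hinder the approach of the pyrrolide somewhat. Its acetyl groups were expected to help a little electronically. The forecaster reasoned that the pyrrolide should be a weak nucleophile because its charge would be spread over its ring, and that this should raise the barrier. The forecaster assumed that in the gas phase the anion would bind to the polar acetyl groups and to acidic carbon-hydrogen sites. That binding would have to be partly given up at the attack geometry, and the forecaster concluded that this should add to the barrier.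

For the geometry, the forecaster judged that a stabilised nucleophile and a strongly exothermic loss of chloride should give a transition state of intermediate character. It expected C6-N9 to be largely made at that point, though longer than a finished bond. It expected C6-Cl4 to be stretched moderately.

Now we turn to the calculation. The neural network potential OrbMol v2 provided both energies and geometries. Barriers count from the complex of the two partners, as gas-phase electronic energy.

We take the energy of the whole step first, and the calculation puts it at a reaction energy of -39.3 kcal/mol, between the two end minima, with the products still together as one complex. How high is the climb to the saddle point? The computed step has a barrier of 6.2 kcal/mol. The blind guess of 16.0 kcal/mol for the barrier ended up 9.8 kcal/mol too high. The barrier counts from one arrangement and conformer of the partners, and a lower one is not ruled out.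

Let us look at the two bonds. GFN2-xTB gave the Wiberg bond orders and the charges. Turning to the new bond, in the product we read C6-N9 measuring 1.43 Å at the path's end. The optimised saddle point shows C6-N9 with a bond order of 0.36 at the transition state and C6-N9 measuring 2.05 Å in the transition structure. The guess of 1.85 Å for C6-N9 ended up 0.20 Å too short.

For the bond to chlorine, the reactant shows C6-Cl4 of length 1.73 Å at the reactant end of the path. The saddle point carries C6-Cl4 with a bond order of 0.89 at the transition state and C6-Cl4 measuring 1.79 Å in the transition structure. The guess of 2.05 Å for C6-Cl4 proved 0.26 Å too long. The potential approximates ωB97M-V with def2-TZVPD. To agree with DFT on similar steps, the energy of the saddle point was lowered by three tenths of a kcal/mol.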